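Which bonds have to be made and broken in `C[N:6]([C:2](c1cccc(C#N)c1)=[O:8])[SiH:9](C)C>>C/[N:6]=[C:2](\c1cccc(C#N)c1)[O:8][SiH:9](C)C`? Si9-O8 forms and Si9-N6 breaks. As drawn, from left to right, this step is a 1,3-shift of a silyl group from nitrogen to oxygen.

What is the starting molecule? It is an amide with a silyl group on its nitrogen. C2 is the carbonyl carbon, double-bonded to O8 and single-bonded to N6. N6 has three neighbours: C2, Si9 and the carbon of a methyl group. O8 has C2 as its one neighbour. No atom carries a formal charge.

What does the product look like? Si9 now sits on O8, and N6 has two neighbours, C2 and its methyl carbon. N6-C2 rises to a double bond and C2-O8 drops to a single bond, in the same step. The product is therefore neutral too, with the same atoms as the reactant in a new bonding arrangement. One bond forms, one breaks and two change their order.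

Which atoms make up the reacting centre? N6, C2 and O8 are a chain of three atoms in both structures, with C2 in the middle. Si9 passes from one end of that chain to the other.

What does each reacting atom bear beyond these bonds? Si9 carries one hydrogen and two methyl groups, and all three stay on it. N6 carries its methyl group on both sides of the reaction. C2 carries an aryl group on both sides, bonded through a ring carbon.

What is that aryl group? It is a benzene ring of six carbon atoms with a cyano group in the meta position relative to the ring carbon bonded to C2. One ring carbon separates the two substituted positions. No bond of the cyano group changes, and no bond of the ring changes.

With the structures settled, one question remains: how far along its path does the saddle point of this step lie, and where does that place the step among others of its class?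

A bond's progress is the share made of its change in Wiberg bond order from end to end of the path; the energies, electronic, in the gas phase, at B3LYP-D3(BJ)/def2-SVP, count from the minimum at the reactant end of the path. The barrier comes to 14.9 kcal/mol, the reaction energy to +3.4 kcal/mol. The saddle point in numbers: Si9-O8 2.00 Å (bond order 0.40) and Si9-N6 2.02 Å (bond order 0.47). At the saddle point the two forming and breaking bonds have come 47% of their way on the mean; its class, 75 steps computed alike, has a median of 50%, with eight of ten from 47% to 55%: this step lies at the lower edge of that span, within a point of its end. Halved at the median of their reaction energies, +4.7 kcal/mol, these steps show a median of 48% at the saddle points of the less uphill half and of 51% in the other half: in this class the bonds have come less far at the saddle points of the less uphill steps; this step is of the less uphill half. Its class beside two others computed alike, in the order of their median reaction energies; each gives that median and the median of how far the bonds have come at the saddle points: 151 steps of the kind a 1,3-dipolar cycloaddition of a nitrile imine to an alkyne: -107.7 kcal/mol, 15%; 69 steps of the kind a ring closure of an alpha-diazoimine to a 1,2,3-triazole: -21.5 kcal/mol, 20%; this step's own class, 75 steps: +4.7 kcal/mol, 50%. In this step's class the bonds have come within 5 points of the class's median in eight of ten or more of the steps: so much to allow for on a next step of the class; less far the less uphill that next step is.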